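What is there to read before anything changes? The first structure is `C=C(N)C(N)C(C)=O`, and with its labels it is `C=[C:7]([NH2:6])[CH:4](N)[C:2](C)=[O:1]`. C7 is an alkene carbon. It holds a double bond to a terminal methylene group, the amino nitrogen N6 and a single bond to C4. C4 is a saturated carbon with one hydrogen, an amino group of its own and a bond to C2. C2 is the carbonyl carbon of a methyl ketone, doubly bonded to O1. Every atom sits in an open chain.

Our convention, and no finding, settles which of several like atoms carries a label into the next step; apart from that an atom keeps its label through the whole chain. From the first structure to the last, by the labels: C7-O1, C7-C2 and N6-C4 are there at the end and were not at the start; C7-C4 and C7-N6 were there at the start and are not at the end.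

That leaves several things open. Which of these changes belongs to which step? What molecule stands between the two steps? How high is each barrier, and how far has each bond come at each saddle point?

Take the first step and ask what changes in it. In step 1 C7-O1 forms and C7-C4 breaks. The structure that results is `C=C(N)O/C(C)=C/N`, with labels `C=[C:7]([O:1]/[C:2](C)=[CH:4]/N)[NH2:6]`. Read it against the reactant. C7 keeps its methylene group and N6, but its third neighbour is now O1 where it was C4. O1 stands between C7 and C2 as an ether oxygen. As drawn, C2-O1 drops to a single bond and C2-C4 rises to a double bond. C4 is now an alkene carbon with its amino group and its one hydrogen. The hydrogen counts on C4 and N6 are alike on both sides of this step. At the saddle point the reacting atoms C7, C4, C2 and O1 form a ring of four atoms.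

What has to be known before any energy is quoted? What kind of energy it is, and whose it is.

At B3LYP-D3/TZVP in the gas phase, all energies are electronic energies, without zero-point or thermal corrections; a barrier counts from the molecule before its step, optimised on its own. The RGD1 data set reports no path followed from any of these saddle points at a DFT level: it tied each to its reaction by a trained classifier; the energies, at B3LYP-D3/TZVP, are the set's; the bond orders and charges, at B3LYP-D3(BJ)/def2-SVP on its geometries, are ours.

How high, then, is the barrier? The calculation finds a barrier of 85.7 kcal/mol for step 1. And where does the product side lie? The answer is a reaction energy of 19.4 kcal/mol for step 1.

What does the still picture at the saddle point look like? The measures have to be defined before they are used: the charges are IAO charges and the bond orders are of Wiberg's kind, in the IAO basis, at B3LYP-D3(BJ)/def2-SVP on the data set's geometries. The optimised geometry has lengths of 1.98 Å for C7-O1 and 2.25 Å for C7-C4 at the saddle point of step 1. For these two bonds the analysis gives a bond order of 0.37 for C7-O1 and a bond order of 0.31 for C7-C4. The two bonds that only change their order show a bond order of 1.26 for C2-C4 and a bond order of 1.47 for C2-O1.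

Now the second step, whose reactant is the ether just drawn. What changes here? In step 2 C7-C2 and N6-C4 form and C7-N6 breaks. That gives `C=C1O[C@]1(C)C(N)N`, with labels `C=[C:7]1[O:1][C@:2]1(C)[CH:4](N)[NH2:6]`. This product holds a three-membered ring of one oxygen and two carbons, with the methylene group outside it on a double bond. The ring carbons are C7 and C2, and the ring oxygen is O1. N6 has left C7 and is bonded to C4, which now carries two amino groups and one hydrogen. As drawn, C2-C4 drops to a single bond. C2 is drawn as a stereocentre, with the methyl group, O1, C7 and C4 around it. The hydrogen counts on C4 and N6 are alike on both sides here too. At the saddle point the reacting atoms C7, C2, C4 and N6 form a ring of four atoms.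

What does this rearrangement cost? Computed, it is a barrier of 77.5 kcal/mol for step 2. Where does its product side lie? The step comes with a reaction energy of 16.6 kcal/mol for step 2. And the other direction? There stands a reverse barrier of 60.8 kcal/mol for step 2.

How do the three changing bonds look at this saddle point? Its geometry has lengths of 1.63 Å for C7-C2 and 1.78 Å for N6-C4 and 1.55 Å for C7-N6 at the saddle point of step 2. The two new bonds show a bond order of 0.62 for C7-C2 and a bond order of 0.62 for N6-C4. The analysis also gives a bond order of 0.80 for C7-N6 and a bond order of 1.04 for C2-C4.

With the last structure reached, what may be said of the two steps laid end to end, and what may not?

No number here says that a molecule would take this road. Each step stands in the data set as an entry of its own, and we have laid them end to end: one entry's product is the next entry's reactant, and its energies in the two entries agree within 0.05 kcal/mol.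

The first group of numbers is about the barriers and about what stands on either side of the molecule in the middle. The largest barrier is step 1's, 85.7 kcal/mol; the largest rise, 96.9 kcal/mol, runs from the starting molecule to step 2's saddle point: judged by electronic energy, no step of this chain is called the slowest. From the product of step 1 it is 66.3 kcal/mol back over step 1's saddle point and 77.5 kcal/mol on over step 2's: the way back is the lower one. The product of step 1 lies 19.4 kcal/mol above the starting molecule; step 2's barrier is 77.5 kcal/mol; so its saddle point lies 96.9 kcal/mol above the starting molecule.

The second group is about heights: where this road stops and where its top is. The end of this chain lies 36.0 kcal/mol above the starting molecule. The highest point of this chain is the saddle point of step 2, 96.9 kcal/mol above the starting molecule. From the starting molecule to the saddle point of step 2 this chain rises by 96.9 kcal/mol: the largest rise from any of its points to a later saddle point.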